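`C[C:5](=[CH2:3])[CH-:6][N+:4]#[C:9]c1ccco1`

A furan ring, joined through the carbon next to its oxygen, sits on C9, and a methyl group sits on C5 in the step `C[C:5](=[CH2:3])[CH-:6][N+:4]#[C:9]c1ccco1>>C[C:5]1=[CH:6][N:4]=[C:9](c2ccco2)[CH2:3]1`. As drawn, from left to right, this step is a 1,5-electrocyclisation of a C-vinyl nitrile ylide. The reactant is an open molecule that carries two formal charges. C9 is triple-bonded to N4, which bears the positive charge, and N4 is joined to C6, a carbon with one hydrogen and the negative charge. C6 is bonded to C5, and C5 holds a double bond to C3, a methylene end with two hydrogens. C9 and C3 stand at the two ends of this chain of five atoms, and the one new bond, C9-C3, forms between them. C5-C3 drops to a single bond, C6-C5 rises to a double bond, and the triple bond from nitrogen to the furan-bearing carbon becomes a double bond. The product is a neutral five-membered ring holding one nitrogen, and C3 is its saturated carbon, with its two hydrogens. Barriers from the reactant at its lowest located minimum, in electronic energy, in the gas phase, on geometries optimised at B3LYP-D3(BJ)/def2-SVP. This step's barrier reads 13.6 kcal/mol at B3LYP/def2-SVP and 12.1 kcal/mol at B3LYP-D3(BJ)/def2-SVP, a move by -1.5 kcal/mol. The moves of 145 steps computed alike in its class have the median -1.1 kcal/mol; the middle eight tenths reach from -2.5 kcal/mol to -0.3 kcal/mol: this step lies inside that span. A median move of -1.1 kcal/mol is less than the scatter around it: the allowance counts for more than the median; take what B3LYP/def2-SVP gives for the barrier of a next step computed alike, add the class's median, and the result estimates the B3LYP-D3(BJ)/def2-SVP barrier within an allowance of 1.4 kcal/mol: of the steps counted, eight of ten or more bear that out. With no median added, this step's two barriers, 13.6 kcal/mol and 12.1 kcal/mol, are 1.5 kcal/mol apart; adding the median gives 12.5 kcal/mol and leaves 0.4 kcal/mol: within the allowance. This step is itself among the 145 steps counted.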